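Read the drawn step, `F/[CH:3]=[CH:1]/[CH:6]=[CH2:7].c1cc(C[CH:4]=[O:2])ccn1>>F[C@H:3]1[CH:1]=[CH:6][CH2:7][C@H:4](Cc2ccncc2)[O:2]1`, from its substituents. Fluorine sits on C3 at one end of the four-carbon chain, and C7 at the other end is a methylene end. C4 is the aldehyde carbon, and a methylene group links it to a pyridine ring.

Which bonds change? C7-C4 and C3-O2 form, and a six-membered ring closes with O2 in it. C6-C1 rises to a double bond. C7-C6, C1-C3 and C4-O2 each drop to a single bond.

The step drawn here, read from left to right, is a hetero-Diels-Alder reaction of a diene with a heterodienophile.

Where do the structures come from? The saddle point and the minima on both sides were optimised at B3LYP-D3(BJ)/def2-SVP, and every other level here is a single point on those structures. At the saddle point the reacting atoms form a ring of six atoms, and the shape is exo.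

How high is the barrier at the geometry's own level, and where does the step end? What follows is electronic energy at B3LYP-D3(BJ)/def2-SVP in the gas phase, with each barrier counted from the separated molecules, wherever nothing else is named. The calculation gives a 14.8 kcal/mol barrier at B3LYP-D3(BJ)/def2-SVP in the gas phase, in electronic energy, above the separated molecules. Between the two sides lies a reaction energy of -36.5 kcal/mol at B3LYP-D3(BJ)/def2-SVP in the gas phase, in electronic energy, between the separate, relaxed molecules of the two sides.

What does the dispersion term contribute? The first single point leaves that term out and changes nothing else. Here the barrier entry is a 24.2 kcal/mol barrier at B3LYP/def2-SVP//B3LYP-D3(BJ)/def2-SVP in the gas phase, in electronic energy, above the separated molecules. For the whole step this single point yields a reaction energy of -29.5 kcal/mol at B3LYP/def2-SVP//B3LYP-D3(BJ)/def2-SVP in the gas phase, in electronic energy, between the separate, relaxed molecules of the two sides. At B3LYP-D3(BJ)/def2-SVP, in electronic energy, the D3(BJ) dispersion term lowers the barrier, counted from the separated molecules, by 9.4 kcal/mol.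

What happens with another functional on the same basis set? The next single point answers that with an 18.0 kcal/mol barrier at ωB97X-D/def2-SVP//B3LYP-D3(BJ)/def2-SVP in the gas phase, in electronic energy, above the separated molecules. Its entry for the whole step is a reaction energy of -42.4 kcal/mol at ωB97X-D/def2-SVP//B3LYP-D3(BJ)/def2-SVP in the gas phase, in electronic energy, between the separate, relaxed molecules of the two sides. Set against B3LYP-D3(BJ)/def2-SVP, ωB97X-D/def2-SVP//B3LYP-D3(BJ)/def2-SVP raises the barrier, counted from the separated molecules, by 3.2 kcal/mol; both barriers are in electronic energy in the gas phase.

And with the basis set changed as well? Two levels remain, and each brings its own functional too. One of them yields a 15.9 kcal/mol barrier at PBE0-D3(BJ)/def2-TZVP//B3LYP-D3(BJ)/def2-SVP in the gas phase, in electronic energy, above the separated molecules. For the same level the two sides are separated by a reaction energy of -39.8 kcal/mol at PBE0-D3(BJ)/def2-TZVP//B3LYP-D3(BJ)/def2-SVP in the gas phase, in electronic energy, between the separate, relaxed molecules of the two sides.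

The last single point delivers a 20.5 kcal/mol barrier at ωB97M-V/def2-TZVP//B3LYP-D3(BJ)/def2-SVP in the gas phase, in electronic energy, above the separated molecules. Its entry for the whole step is a reaction energy of -38.2 kcal/mol at ωB97M-V/def2-TZVP//B3LYP-D3(BJ)/def2-SVP in the gas phase, in electronic energy, between the separate, relaxed molecules of the two sides. Set against B3LYP-D3(BJ)/def2-SVP, ωB97M-V/def2-TZVP//B3LYP-D3(BJ)/def2-SVP raises the barrier, counted from the separated molecules, by 5.7 kcal/mol; both barriers are in electronic energy in the gas phase.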